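`Clc1ccc([N:8]=[N+:1]=[N-:5])cc1.Cl[C:6]#[CH:2]`

Two bonds have to be made here, N8-C6 and N5-C2, and none has to be broken outright. The reaction as drawn is `Clc1ccc([N:8]=[N+:1]=[N-:5])cc1.Cl[C:6]#[CH:2]>>Clc1ccc(-[n:8]2[n:1][n:5][cH:2][c:6]2Cl)cc1`. The step drawn here, read from left to right, is a 1,3-dipolar cycloaddition of an azide to an alkyne.

Start with the drawing. The azide is a chain of three nitrogens: N8 carries the chlorophenyl ring, N1 stands in the middle with the formal plus charge, and N5 is the outer end with the formal minus charge. The alkyne has two carbons, C6 with its chlorine and C2 with its hydrogen. There are two chlorines in this system, so keep them apart: one sits on the benzene ring of the azide, the other on C6.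

In the product N8 is joined to C6 and N5 to C2, so the three nitrogens and the two carbons close a ring of five atoms. Going round it, the atoms are N8, N1, N5, C2 and C6. The chlorophenyl ring stays outside the new ring, attached at N8. The chlorine stays on C6 and the hydrogen stays on C2. N8-N1 and N1-N5 both go into the new ring, and so does C6-C2, which is drawn as a triple bond in the alkyne.

Three things are open: where the transition state lies, how high the barrier is, and how much energy separates the two ends of the path.

To follow the path, one convention comes in here: the level is B3LYP-D3(BJ)/def2-SVP in the gas phase, the energies are given in electronic energy and a barrier is counted from the complex of the two partners, unless something else is named. For the bonds, charges are IAO charges and bond orders are Wiberg bond orders in the IAO basis.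

The atoms to watch are N8 and C6 on one side and N5 and C2 on the other: once 24% of the stretch of the path in which the bonds change lies behind, the electronic energy at B3LYP-D3(BJ)/def2-SVP in the gas phase has come to 19.7 kcal/mol above the complex of the two partners; N8-C6 measures 2.28 Å (bond order 0.20), N5-C2 measures 2.19 Å (0.26).

Where does the transition state lie? The transition state comes at 28% of the stretch of the path in which the bonds change.

How far have the bond changes come there? Judged by how far the bond changes have come at the transition state, 21% on average (under 40% early, over 60% late), the transition state is early; the per cent of the stretch says where it lies on the way, which is another measure.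

How high is the barrier? The calculation gives a 19.9 kcal/mol barrier in electronic energy above the complex of the two partners at B3LYP-D3(BJ)/def2-SVP in the gas phase. Next to it goes a 24.3 kcal/mol barrier in electronic energy above the complex of the two partners at ωB97M-V/def2-TZVP//B3LYP-D3(BJ)/def2-SVP in the gas phase.

Now read N8-C6 and N5-C2 once more, on the far side of the transition state: once 74% of the stretch of the path in which the bonds change lies behind, the electronic energy at B3LYP-D3(BJ)/def2-SVP in the gas phase has come to 20.4 kcal/mol below the complex of the two partners; N8-C6 measures 1.77 Å (bond order 0.82), N5-C2 measures 1.59 Å (1.01).

The point at 74% of that stretch is not the path's end: its energy stands 46.7 kcal/mol above the minimum at the product end of the path. The step as drawn comes with a -67.1 kcal/mol reaction energy in electronic energy between the minima at the two ends of the path at B3LYP-D3(BJ)/def2-SVP in the gas phase.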